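Which bonds have to be made and broken in this reaction: `[BH3-:6][NH3+:1].C[C:2](C)=[N:8]c1cccc(C#N)c1>>[BH2:6][NH2:1].C[CH:2](C)[NH:8]c1cccc(C#N)c1`?

As drawn, from left to right, this step is a transfer of two hydrogens from an amine borane to an imine.

Start with the bonds. H1 passes from N1 to N8: H1-N1 breaks and H1-N8 forms. H6 passes from B6 to C2: B6-H6 breaks and H6-C2 forms.

Now the molecules that carry these atoms. In the amine borane `[BH3-:6][NH3+:1]`, B6 and N1 are bonded to each other and each bears three hydrogens; H1 is one of the three on N1, and H6 one of the three on B6. As drawn, B6 carries a formal negative charge and N1 a formal positive one. The imine `C[C:2](C)=[N:8]c1cccc(C#N)c1` has a double bond between C2 and N8, and neither atom bears a hydrogen. C2 bears two methyl groups. N8 bears a benzene ring, with a cyano group on that ring meta to N8.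

On the product side, C2-N8 drops to a single bond in `C[CH:2](C)[NH:8]c1cccc(C#N)c1`, where C2 bears the former H6 and N8 bears the former H1. In `[BH2:6][NH2:1]`, B6 and N1 bear two hydrogens each and are drawn without formal charges.

Each barrier stands above the separated molecules; every barrier here is an electronic energy at B3LYP-D3(BJ)/def2-SVP; nothing was optimised in a solvent model: the gas-phase geometries are kept, and the energy in such a model is computed on them as they are. This step's barrier is 5.6 kcal/mol in the gas phase and 16.4 kcal/mol in a conductor-like polarizable continuum model of acetonitrile, and the shift is +10.8 kcal/mol. In the class as counted, 117 steps, a median shift of +9.4 kcal/mol is found, and a span of +6.9 kcal/mol to +11.1 kcal/mol for eight of ten; this step, itself counted, lies within that span. With a further step of the class in view, the barrier in the gas phase plus 9.4 kcal/mol serves as the estimate of the one in the conductor-like model of acetonitrile, plus or minus 2.5 kcal/mol, the span's greatest distance from the median; the margin is on the shift alone, not on how true the continuum model is. Carried out on this step, the rule gives 5.6 kcal/mol plus 9.4 kcal/mol, that is 15.0 kcal/mol; computed in the conductor-like model of acetonitrile, the barrier is 16.4 kcal/mol, a distance of 1.4 kcal/mol, inside the margin; had nothing been added, 10.8 kcal/mol would lie between the two. This step's gas-phase barrier is better taken from ωB97M-V/def2-TZVP, which on the same geometries gives 12.7 kcal/mol.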